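How high is the barrier of the step `C/[N+:5]([CH2-:2])=[CH:1]/[C:6](C)=O.C/[CH:7]=[CH:4]\OC(F)(F)F>>C[N:5]1[CH2:2][C@@H:4](OC(F)(F)F)[C@@H:7](C)[C@H:1]1[C:6](C)=O` at each level of theory applied to its geometries, and how far does each value differ from that of the geometry's own level?

Two bonds have to be made: C1-C7 forms and C2-C4 forms. No bond is drawn as breaking, and C7-C4 and C1-N5 each drop to a single bond. In `[CH2-:2]/[N+:5](C)=[CH:1]\[C:6](C)=O`, N5 bears the formal positive charge and C2 the formal negative one, while C1 carries the carbonyl carbon C6. In `C/[CH:7]=[CH:4]\OC(F)(F)F`, C4 carries the oxygen of the trifluoromethoxy group and C7 a methyl group. The product holds a five-membered ring of C1, C7, C4, C2 and N5.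

The step drawn here, read from left to right, is a 1,3-dipolar cycloaddition of an azomethine ylide to an alkene.

The saddle point, which is exo and has the C6 carbonyl group s-cis to the reacting C1-N5 double bond, and the minima on both sides were optimised at B3LYP-D3(BJ)/def2-SVP; every other level is a single point on those geometries. What does the climb to the saddle point cost, and what does the whole step give back? For the energies, here the level is B3LYP-D3(BJ)/def2-SVP in the gas phase, energies are told in electronic energy and a barrier is measured from the separated molecules, save where something else is named.

The reference value is a barrier of 2.9 kcal/mol at B3LYP-D3(BJ)/def2-SVP in the gas phase, in electronic energy, above the separated molecules. Opposite it stands a -52.2 kcal/mol reaction energy at B3LYP-D3(BJ)/def2-SVP in the gas phase, in electronic energy, between the separate, relaxed molecules of the two sides.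

Three of the other levels share one basis set. The opening one of these gives a barrier of 12.6 kcal/mol at B3LYP/6-31G(d)//B3LYP-D3(BJ)/def2-SVP in the gas phase, in electronic energy, above the separated molecules. For the step as a whole it yields a -43.5 kcal/mol reaction energy at B3LYP/6-31G(d)//B3LYP-D3(BJ)/def2-SVP in the gas phase, in electronic energy, between the separate, relaxed molecules of the two sides. Set beside the reference, from B3LYP-D3(BJ)/def2-SVP to B3LYP/6-31G(d)//B3LYP-D3(BJ)/def2-SVP the barrier, counted from the separated molecules, rises by 9.7 kcal/mol; both barriers are in electronic energy in the gas phase.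

The second of the three brings a barrier of 2.2 kcal/mol at B3LYP-D3(BJ)/6-31G(d)//B3LYP-D3(BJ)/def2-SVP in the gas phase, in electronic energy, above the separated molecules. Its value for the whole step is a -53.6 kcal/mol reaction energy at B3LYP-D3(BJ)/6-31G(d)//B3LYP-D3(BJ)/def2-SVP in the gas phase, in electronic energy, between the separate, relaxed molecules of the two sides. As for the shift, from B3LYP-D3(BJ)/def2-SVP to B3LYP-D3(BJ)/6-31G(d)//B3LYP-D3(BJ)/def2-SVP the barrier, counted from the separated molecules, moves by 0.7 kcal/mol: the two values count as about the same; both barriers are in electronic energy in the gas phase.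

The third supplies a barrier of 3.5 kcal/mol at M06-2X/6-31G(d)//B3LYP-D3(BJ)/def2-SVP in the gas phase, in electronic energy, above the separated molecules. Across the whole step it provides a -61.3 kcal/mol reaction energy at M06-2X/6-31G(d)//B3LYP-D3(BJ)/def2-SVP in the gas phase, in electronic energy, between the separate, relaxed molecules of the two sides. Here, from B3LYP-D3(BJ)/def2-SVP to M06-2X/6-31G(d)//B3LYP-D3(BJ)/def2-SVP the barrier, counted from the separated molecules, moves by 0.6 kcal/mol: the two values count as about the same; both barriers are in electronic energy in the gas phase.

Two levels remain, each with a basis set of its own. One of them delivers a barrier of 7.1 kcal/mol at ωB97X-D/6-311+G(d,p)//B3LYP-D3(BJ)/def2-SVP in the gas phase, in electronic energy, above the separated molecules. The same single point assigns the step a -58.0 kcal/mol reaction energy at ωB97X-D/6-311+G(d,p)//B3LYP-D3(BJ)/def2-SVP in the gas phase, in electronic energy, between the separate, relaxed molecules of the two sides. Its shift reads as follows in full: from B3LYP-D3(BJ)/def2-SVP to ωB97X-D/6-311+G(d,p)//B3LYP-D3(BJ)/def2-SVP the barrier, counted from the separated molecules, rises by 4.2 kcal/mol; both barriers are in electronic energy in the gas phase.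

The closing level stands at a barrier of 9.3 kcal/mol at ωB97X-D/def2-TZVP//B3LYP-D3(BJ)/def2-SVP in the gas phase, in electronic energy, above the separated molecules. Its single point assigns the step a -54.8 kcal/mol reaction energy at ωB97X-D/def2-TZVP//B3LYP-D3(BJ)/def2-SVP in the gas phase, in electronic energy, between the separate, relaxed molecules of the two sides. For this last pair of values, from B3LYP-D3(BJ)/def2-SVP to ωB97X-D/def2-TZVP//B3LYP-D3(BJ)/def2-SVP the barrier, counted from the separated molecules, rises by 6.4 kcal/mol; both barriers are in electronic energy in the gas phase.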